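When the dipole meets the aldehyde, which atom joins which, and how high is each barrier?

Start with what the two answers have in common. They begin from the same pair of molecules. One is `C[C:1]#[N+:3][S-:7]`: a methyl group on C1, C1 triply bonded to N3, and N3 joined to S7, with a positive formal charge on N3 and a negative one on S7. The other is `c1coc([CH:4]=[O:5])n1`: a ring of five atoms holding one oxygen and one nitrogen, with the carbonyl group of C4 and O5 attached to it. Whichever way they meet, the dipole atoms C1 and S7 each take one new bond, and the carbonyl atoms C4 and O5 each take one. In both drawn products C1-N3 is a double bond, and the carbonyl bond between C4 and O5 drops to a single bond. Each product as drawn holds one new ring of five atoms, with the methyl group and the old ring still in place.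

Here the fork opens. One way is `C[C:1]#[N+:3][S-:7].c1coc([CH:4]=[O:5])n1>>C[C:1]1=[N:3][S:7][C@H:4](c2ncco2)[O:5]1`: C1-O5 forms and S7-C4 forms. This is the carbon to dipole sulfur path, with C4 sitting between S7 and O5 in the new ring. The other way is `C[C:1]#[N+:3][S-:7].c1coc([CH:4]=[O:5])n1>>C[C:1]1=[N:3][S:7][O:5][C@H:4]1c1ncco1`: C1-C4 forms and S7-O5 forms, joining the carbonyl carbon to the dipole carbon. The carbon to dipole carbon path: this way round is one of two ways in which these two partners could add; calculation alone does not settle which way such partners take in an experiment.

For what comes next, the bond orders are of Wiberg's kind, in the IAO basis, at B3LYP-D3(BJ)/def2-SVP. Two questions are open now. How far have the new bonds come at each transition state, and how high is each barrier?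

Take the path that joins O5 to C1 and C4 to S7. Its saddle point shows lengths of 1.93 Å for C1-O5 and 2.57 Å for S7-C4 at the transition state of the carbon to dipole sulfur path. The two forming bonds have made 34% of their change in bond order on average.

Now the rival path, with C4 going to C1 and O5 going to S7. Its saddle point shows lengths of 1.96 Å for C1-C4 and 2.39 Å for S7-O5 at the transition state of the carbon to dipole carbon path. The two forming bonds have made 42% of their change in bond order on average.

That leaves the height of each barrier. Read every energy as electronic energy at ωB97M-V/def2-TZVP on geometries from B3LYP-D3(BJ)/def2-SVP in the gas phase unless the sentence names something else, and every barrier as measured from the separated molecules. How high do the two saddle points stand above the starting pair? In the calculation, going from the carbon to dipole sulfur path to the carbon to dipole carbon path raises the barrier in electronic energy above the separated molecules at ωB97M-V/def2-TZVP//B3LYP-D3(BJ)/def2-SVP in the gas phase by 13.4 kcal/mol, from 0.9 kcal/mol to 14.3 kcal/mol. With that gap in hand, the carbon to dipole sulfur path is favoured over the carbon to dipole carbon path, of the paths computed.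

What sets the two transition states apart? Begin with where each one stands along its path. The transition state of the carbon to dipole sulfur path is early, whereas the transition state of the carbon to dipole carbon path is central. Set side by side, the mean share of their change in bond order that the two forming bonds have made at the transition state of the carbon to dipole sulfur path, 34%, is smaller than that at the transition state of the carbon to dipole carbon path, 42%.

And how evenly do the two new bonds grow at each saddle point? The synchronicity at the transition state of the carbon to dipole sulfur path, 0.93, is larger than that at the transition state of the carbon to dipole carbon path, 0.87.

What of the two products? Their rings differ in what they link: C4 to S7 and O5 to C1 in one, C4 to C1 and O5 to S7 in the other. The reaction energy in electronic energy between the separate, relaxed molecules of the two sides at ωB97M-V/def2-TZVP//B3LYP-D3(BJ)/def2-SVP in the gas phase on the carbon to dipole sulfur path, -40.8 kcal/mol, is lower than that on the carbon to dipole carbon path, -25.6 kcal/mol.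

Beside the gap given above stands one pair of barriers from the geometry calculations: the barrier in electronic energy above the separated molecules at B3LYP-D3(BJ)/def2-SVP in the gas phase on the carbon to dipole sulfur path, -1.7 kcal/mol, is lower than that on the carbon to dipole carbon path, 10.6 kcal/mol.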